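Acetyl member: `CC(=O)[CH:7]=[N+:6]=[N-:3].CCS(=O)(=O)[C:5]#[N:2]>>CCS(=O)(=O)[C:5]1=[N:2][N:3]=[N:6][C@H:7]1C(C)=O`

Hydrogen member: `[CH2:7]=[N+:6]=[N-:3].CCS(=O)(=O)[C:5]#[N:2]>>CCS(=O)(=O)[C:5]1=[N:2][N:3]=[N:6][CH2:7]1`

The pair shown is made of two reactions of a single class: each time, from left to right as drawn, a 1,3-dipolar cycloaddition of a diazo compound to a cyano group.

Both members share one partner on the left-hand side: the ethylsulfonyl compound, with sulfur on C5 and its cyano group drawn as a triple bond C5-N2. Beside it stands the diazo compound, a chain of C7, N6 and N3, drawn with C7-N6 and N6-N3 double, N6 formally positive and N3 formally negative. On the right-hand side, each member has one neutral molecule holding a ring of five atoms: C5, N2, N3, N6, C7. Two bonds are new there, C7-C5 and N3-N2, and they close the ring. As drawn, no pair of atoms loses its connection: C7-N6 drops to a single bond, C5-N2 drops to a double bond, and the formal charges on N6 and N3 are gone.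

The one group that changes sits on C7. In the acetyl member, C7 carries an acetyl group and a hydrogen on both sides of the reaction; in the hydrogen member, a second hydrogen takes the place of the acetyl group. The group therefore stands directly on an atom whose bonds change: the diazo carbon on the left, the ring carbon bonded to C5 and N6 on the right.

The level B3LYP-D3(BJ)/def2-SVP and electronic energy are common to the four reaction energies; both reaction energies are defined alike: the difference between the separate, relaxed molecules of the two sides, with the left-hand side subtracted; the structures of reactants and products were optimised once, in the gas phase, and both media use them; lower means further towards the negative; at 1.0 kcal/mol or less apart, two reaction energies are too close to call.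

In the gas phase the reaction energy of the acetyl member is -14.2 kcal/mol and that of the hydrogen member -22.9 kcal/mol; the difference comes to 8.7 kcal/mol, and the lower value belongs to the hydrogen member.

In a conductor-like polarizable continuum model of acetonitrile, -11.6 kcal/mol is computed as the reaction energy of the acetyl member, -23.6 kcal/mol as that of the hydrogen member: a difference of 12.0 kcal/mol, and the hydrogen member lies lower.

The difference, the hydrogen member's reaction energy less the acetyl member's, is itself a reaction energy: that of a formal exchange, the hydrogen member's reaction run forwards and the acetyl member's run backwards.

The shifts from the gas phase to the conductor-like model of acetonitrile are +2.6 kcal/mol (the acetyl member) and -0.7 kcal/mol (the hydrogen member); with its sign, the difference is -8.7 kcal/mol before and -12.0 kcal/mol after the change, 3.3 kcal/mol apart.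

For 50 counted pairs from 40 reactions of the class, a reaction energy shifts by 1.5 kcal/mol in the median, a difference by 1.0 kcal/mol (sizes only); eight in ten differences change by 2.4 kcal/mol at most; a lower member is named in the gas phase in 41 pairs; in the conductor-like model of acetonitrile that member stays lower in 29, gives way in 1, and the call is too close in 11; the pairs counted for the class include this pair.

For one more pair from the class, take the difference in the conductor-like model of acetonitrile to be its value in the gas phase: within 2.4 kcal/mol of that value eight times out of ten; of the 41 ranked pairs the ranking survives in 29; for a single reaction energy the median shift is 1.5 kcal/mol: above a difference's 1.0 kcal/mol, yet under twice that; the accuracy of the continuum model is not what these counts test.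

The rule, applied to this pair, misses by 3.3 kcal/mol, outside the 2.4 kcal/mol allowed; the hydrogen member stays the lower member, in the gas phase and in the conductor-like model of acetonitrile.

How often such an estimate holds was counted on some computed cases of the class; for further cases it may hold less often.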